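What changes between the two sides of this step, and what can I carry over to a further step of its kind?

Start with the groups around the reacting atoms in the drawing, `C[C:6]([CH3:7])=[C:2](C)/[CH:3]=[N:8]/c1cccnc1>>C[C:6](=[CH2:7])/[C:2](C)=[CH:3]\[NH:8]c1cccnc1`. C7 is a methyl carbon on C6, and C6 carries one further methyl group. C2, next to C6, carries a methyl group of its own, and C3, next to C2, bears one hydrogen. N8 carries a pyridine ring through a ring carbon, with one ring atom between that carbon and the ring nitrogen.

The step drawn here, read from left to right, is a [1,5] sigmatropic shift of hydrogen from a methyl group, cis to the imine carbon and facing the lone pair of nitrogen, to the nitrogen of a 1-azadiene, giving a dienamine.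

The reactant has two double bonds, C6-C2 and C3-N8, joined by the single bond C2-C3, and N8 has two neighbours, C3 and the ring carbon. H7 passes from C7 to N8: H7-N8 is new on the product side, and H7-C7 is gone. C7-C6 rises to a double bond and C6-C2 drops to a single bond. C2-C3 rises to a double bond and C3-N8 drops to a single bond. The product is a dienamine with C7 as a methylene end, and N8 there has three neighbours: the former H7, C3 and the ring carbon.

The comparison is of electronic energies in the gas phase; each reaction energy is taken between the reactant and the product, each at its lowest located minimum; the geometries come from B3LYP-D3(BJ)/def2-SVP and stay the same at both levels. This step's reaction energy reads 2.7 kcal/mol at M06-2X/def2-TZVP and 3.9 kcal/mol at ωB97M-V/def2-TZVP: the reaction energy shifts by +1.2 kcal/mol. For this class (193 counted steps), the shift has its median at +1.1 kcal/mol; +0.6 kcal/mol to +1.5 kcal/mol holds eight of ten; among those counted, this step lies inside that span. On a further step of the class, add 1.1 kcal/mol to the value at M06-2X/def2-TZVP, and the result estimates that step's reaction energy at ωB97M-V/def2-TZVP; 0.5 kcal/mol is the margin, that span's farthest reach from its median; such a margin covers the move from one level to the other and says nothing of the error left at the second. On this step: 2.7 kcal/mol plus 1.1 kcal/mol gives 3.8 kcal/mol; the value computed at ωB97M-V/def2-TZVP is 3.9 kcal/mol, a gap of 0.1 kcal/mol, inside the margin; if the 1.1 kcal/mol is left out, the gap comes to 1.2 kcal/mol.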